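`C[C@H:1]1[CH:3]=[C:6](C=O)[CH2:7][C:9]1=[O:2]>>C/[CH:1]=[CH:3]/[C:6](C=O)=[CH2:7].[C-:9]#[O+:2]`

`C[C@@H:1]1[CH:3]=[C:6](Br)[CH2:7][C:9]1=[O:2]>>C/[CH:1]=[CH:3]/[C:6](Br)=[CH2:7].[C-:9]#[O+:2]`

The two reactions drawn here belong to one class: read from left to right, each is a cheletropic loss of carbon monoxide from a cyclic ketone to a diene.

Common to the formyl member and the bromo member is a ring of five carbon atoms: C1, C3, C6, C7 and C9. C9 is the ketone carbon, double-bonded to O2 and joined to C1 and C7. C1 carries a methyl group, C7 is a methylene carbon, and C3 and C6 share the ring's carbon-carbon double bond. In each reaction, C1-C9 and C7-C9 break. C1-C3 and C6-C7 each rise to a double bond, C9-O2 rises to a triple bond, and C3-C6 drops to a single bond. The one change is the group on C6: a formyl group in the formyl member, a bromine atom in the bromo member. C6 belongs to neither breaking bond; it stands next to C7, an end of C7-C9. The products are carbon monoxide, made of C9 and O2, and an open-chain diene with the methyl group on C1, the varied group on C6 and C7 as its methylene end.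

No structure is optimised anew in the solvent model: the geometries are the gas-phase ones; no lower barrier is named where the two lie within 1.0 kcal/mol; all barriers here are electronic energies from one level, B3LYP-D3(BJ)/def2-SVP; the zero of both barriers is the reactant at its lowest located minimum. The barriers in the gas phase are 49.6 kcal/mol for the formyl member and 51.5 kcal/mol for the bromo member; the gap is 1.9 kcal/mol, and the lower barrier is the formyl member's. In a conductor-like polarizable continuum model of toluene the calculation gives 50.6 kcal/mol for the formyl member and 52.4 kcal/mol for the bromo member; between the two lies a gap of 1.8 kcal/mol, the formyl member being the lower. The change from the gas phase to the conductor-like model of toluene moves the formyl member's barrier by +1.0 kcal/mol and the bromo member's by +0.9 kcal/mol: the gap (the bromo member's barrier less the formyl member's) goes from +1.9 kcal/mol to +1.8 kcal/mol and so moves by 0.1 kcal/mol. With 320 pairs of 264 reactions of this class counted, the sizes of the moves have these medians: 1.1 kcal/mol for a barrier, 0.1 kcal/mol for a gap; for eight of ten gaps the move is 0.3 kcal/mol or less; counted over the 131 pairs whose gap is called in the gas phase: the same order in the conductor-like model of toluene in 122, the other order in none, too close to call in 9; the count holds this pair too. For a further pair of this class, the gap in the gas phase carries over to the conductor-like model of toluene as it is, within 0.3 kcal/mol in eight cases of ten; the barriers themselves move at least twice as far: 1.1 kcal/mol in the median against 0.1 kcal/mol; none of these numbers says how accurate the continuum model is. For this pair the gap's move is 0.1 kcal/mol: within the 0.3 kcal/mol of eight in ten; and the order stands: the lower barrier is the formyl member's in the gas phase and in the conductor-like model of toluene.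

How often such an estimate holds was counted on some computed cases of the class; for further cases it may hold less often.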